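`C[C:8]#[N+:6][S-:3].CC(C)(C)[C:9]#[CH:5]>>CC(C)(C)[c:9]1[c:8](C)[n:6][s:3][cH:5]1`

`FC(F)(F)[C:8]#[N+:6][S-:3].CC(C)(C)[C:9]#[CH:5]>>CC(C)(C)[c:9]1[c:8](C(F)(F)F)[n:6][s:3][cH:5]1`

One class holds both reactions shown: taken from left to right as drawn, either one is a 1,3-dipolar cycloaddition of a nitrile sulfide to an alkyne.

One group separates the two reactions: the methyl member carries a methyl group on C8, where the trifluoromethyl member carries a trifluoromethyl group. On the left-hand side of each stands a nitrile sulfide, a chain of C8, N6 and S3 with a triple bond C8-N6, a formal positive charge on N6 and a formal negative charge on S3. Beside it stands a terminal alkyne, whose triple bond C9-C5 joins C9, the carbon bearing the tert-butyl group, to C5, the carbon bearing hydrogen. On the right-hand side of each stands one neutral molecule with a five-membered ring of S3, N6, C8, C9 and C5. Two bonds are new there, C8-C9 and S3-C5, and each joins an atom of the nitrile sulfide to an atom of the alkyne. No drawn bond is gone: C8-N6 and C9-C5 are triple on the left-hand side and double in a Kekulé drawing of the ring. The changed group sits directly on C8, an atom whose bonds change: the end of the chain on the left-hand side, the ring atom between N6 and C9 on the right-hand side.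

Neither the kind of energy nor the level changes: each number is an electronic reaction energy at B3LYP-D3(BJ)/def2-SVP; both reaction energies are defined alike: the difference between the separate, relaxed molecules of the two sides, with the left-hand side subtracted; a difference of 1.0 kcal/mol or less is too close to call; above that, the lower reaction energy is the more negative or less positive one; the same structures, those optimised in the gas phase, are used in both media. In the gas phase the reaction energy of the methyl member is -76.7 kcal/mol and that of the trifluoromethyl member -87.7 kcal/mol; the difference comes to 11.0 kcal/mol, and the lower value belongs to the trifluoromethyl member. The methyl member's reaction energy in a conductor-like polarizable continuum model of toluene amounts to -73.9 kcal/mol, the trifluoromethyl member's to -87.3 kcal/mol, so that the trifluoromethyl member lies 13.4 kcal/mol lower. The difference, the trifluoromethyl member's reaction energy less the methyl member's, is what a formal exchange would cost or give: the trifluoromethyl member's reaction forwards together with the methyl member's backwards. Between the gas phase and the conductor-like model of toluene the shifts in reaction energy are +2.8 kcal/mol for the methyl member, +0.4 kcal/mol for the trifluoromethyl member: the difference goes from -11.0 kcal/mol to -13.4 kcal/mol, a change of 2.4 kcal/mol. From 281 reactions of this class 363 pairs were formed and counted: this change of medium shifts a reaction energy by 1.8 kcal/mol and the difference within a pair by 0.2 kcal/mol, median sizes; in eight pairs out of ten the difference changes by at most 0.6 kcal/mol; a lower member is named in the gas phase in 186 pairs; in the conductor-like model of toluene that member stays lower in 176, gives way in none, and the call is too close in 10; that count includes this pair. On a further pair from this class, take the difference in the conductor-like model of toluene to be its value in the gas phase: within 0.6 kcal/mol of that value eight times out of ten; in 176 of the 186 ranked pairs the lower member stays the same; the 0.2 kcal/mol of a difference compares with 1.8 kcal/mol for a reaction energy on its own: at least double; the counts compare one setting with the other and give no verdict on the continuum model. Held against that rule, this pair's difference changes by 2.4 kcal/mol, outside the rule's 0.6 kcal/mol; and the trifluoromethyl member keeps the lower reaction energy from the gas phase to the conductor-like model of toluene.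

How often such an estimate holds was counted on some computed cases of the class; for further cases it may hold less often.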